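Two small partners meet in this step, and the groups on their reacting atoms can be read straight from the drawing. One partner, `[CH:1]#[N+:8][CH2-:5]`, is a chain of three heavy atoms. C1 carries one hydrogen and is triply bonded to N8; N8 bears the formal positive charge; C5 is a methylene end with the formal negative charge, singly bonded to N8. This chain has no substituent beyond its hydrogens. The other partner, `CN(C)C(=O)[C:9](C)=[CH2:7]`, is an alkene with two different ends. C7 is a bare methylene end. C9 carries a methyl group and a dimethylamide group, attached through the carbonyl carbon, so C9 bears no hydrogen.

The reaction as drawn is `[CH:1]#[N+:8][CH2-:5].CN(C)C(=O)[C:9](C)=[CH2:7]>>CN(C)C(=O)[C@@:9]1(C)[CH:1]=[N:8][CH2:5][CH2:7]1`. The labels pair the two ends of the chain with the two ends of the alkene: C1 meets C9, and C5 meets C7. C1-C9 forms, and it places the hydrogen-bearing end of the chain on the carbon that holds the methyl and dimethylamide groups. C5-C7 forms, and it joins one methylene end to the other. These are the two new bonds, and each joins carbon to carbon. C9-C7 drops to a single bond.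

In the product, `CN(C)C(=O)[C@@:9]1(C)[CH:1]=[N:8][CH2:5][CH2:7]1`, the atoms C9, C1, N8, C5 and C7 make a five-membered ring. The carbon-nitrogen double bond of that ring lies between C1 and N8, and C1 keeps its one hydrogen. C5 and C7 are now neighbouring methylene groups in the ring. C9 is a ring carbon with four carbon neighbours: C1, C7, the methyl carbon and the carbonyl carbon. The formal charges of the chain are gone from the drawn product, and every heavy atom of both partners stands in it.

No structure was relaxed in a solvent: each number there rests on single points at the gas-phase geometries and is set against the gas phase; energies are electronic, at B3LYP-D3(BJ)/def2-SVP, the barrier counted from the complex of the two partners; 0.5 kcal/mol or less counts as about the same. For this step the calculation gives a barrier of 12.0 kcal/mol in the gas phase. With the conductor-like model, acetonitrile raises the barrier by 2.3 kcal/mol; toluene raises it by 1.2 kcal/mol. With SMD, acetonitrile raises the barrier by 2.0 kcal/mol; toluene raises it by 0.7 kcal/mol. For each solvent the two continuum models, the conductor-like one and SMD, give barriers within 0.5 kcal/mol of each other. Charges are IAO charges. The labelled atoms are C1, N8 and C5 of the three-atom chain and C9 and C7 of the alkene; at them C1-C9 and C5-C7 form, and C9-C7 drops to a single bond. Signs aside, the labelled atoms bear 0.13 e less charge at the transition state than at the reactant end of the path. Take the 7,221 steps computed alike whose labelled atoms bear over 0.10 e less charge, signs aside, at the transition state: in every 100 of them acetonitrile in the conductor-like model lowers the barrier in 31, leaves it about the same in 37 and raises it in 32; this step is among the 32 with the higher barrier; in SMD acetonitrile raises this step's barrier.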